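In `C[C@H:1]([CH2:5]C#N)[N+:8](C)(C)[O-:2]>>C/[CH:1]=[CH:5]/C#N.C[N:8](C)[OH:2]`, the groups at the reacting atoms can be read off directly: C1 is a stereocentre bearing a methyl group, one hydrogen, C5 and N8; C5 is a methylene carbon bearing the cyano group and H5; N8 bears two methyl groups and O2. The step drawn here, read from left to right, is a Cope elimination. The reactant `C[C@H:1]([CH2:5]C#N)[N+:8](C)(C)[O-:2]` is an amine oxide, with a formal positive charge on N8 and a formal negative charge on O2. The H5-O2 bond forms, the H5-C5 bond breaks, and C1-N8 breaks in the same step. C5-C1 rises to a double bond. The alkene `C/[CH:1]=[CH:5]/C#N` carries the methyl group and the cyano group trans across that bond. N8 departs with its two methyl groups and O2 in the hydroxylamine `C[N:8](C)[OH:2]`, where O2 bears the former H5. Both products are neutral as drawn. Nothing was optimised in a solvent model: the gas-phase geometries are kept, and the energy in such a model is computed on them as they are; one level serves throughout, B3LYP-D3(BJ)/def2-SVP, and the energies are electronic; each barrier stands above the reactant at its lowest located minimum. In the gas phase this step's barrier is 12.3 kcal/mol; in a conductor-like polarizable continuum model of toluene it is 12.8 kcal/mol: the change of medium shifts the barrier by +0.5 kcal/mol. In the class as counted, 73 steps, the same change of medium shifts the barrier by +2.4 kcal/mol in the median, and by +1.4 kcal/mol to +3.0 kcal/mol in eight of ten; this step, itself counted, lies below that span. If a further step of this class is in question, the class's rule gives that step's barrier in the conductor-like model of toluene as the one in the gas phase plus 2.4 kcal/mol; the margin that goes with the estimate is 1.0 kcal/mol, the farthest that the span runs from its median; what the margin covers is the shift's spread among the counted steps, not a model's error. Taking this step as the case, 12.3 kcal/mol plus 2.4 kcal/mol is 14.7 kcal/mol; computed in the conductor-like model of toluene, the barrier is 12.8 kcal/mol, so that 1.9 kcal/mol lies between the two, outside the margin; with nothing added the gap would be 0.5 kcal/mol: on this step the rule does worse than leaving the barrier as it is.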